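The structures as drawn already say which groups sit on the reacting atoms. In the diene `C[C:5]([CH:4]=[CH2:6])=[CH2:2]`, C5 bears a methyl group and is joined to the methylene end C2, while C4 bears only hydrogen and is joined to the other methylene end, C6. In the quinone `O=C1C=CC(=O)[CH:9]=[C:7]1Cl`, C7 bears the chlorine, C9 bears a hydrogen, and each of the two is flanked by a carbonyl carbon of the six-membered ring. The other ring double bond of the quinone has no substituent and takes no part in this step.

To reach `C[C:5]1=[CH:4][CH2:6][C@@H:9]2C(=O)C=CC(=O)[C@:7]2(Cl)[CH2:2]1`, C6-C9 forms and C2-C7 forms. C6-C4, C5-C2 and C9-C7 each drop to a single bond, and C4-C5 rises to a double bond. The methyl-bearing side of the diene is thus joined to the chlorine-bearing carbon. At the saddle point the reacting atoms form a ring of six atoms, and the arrangement is exo. The saddle point and the minima on both sides were optimised at B3LYP-D3(BJ)/def2-SVP; every other level discussed below is a single point on those structures.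

Two questions remain open. How high is the barrier at the level that produced the geometries, and what does each of the other levels give for the same saddle point? As a convention, energies are given in electronic energy at B3LYP-D3(BJ)/def2-SVP in the gas phase, unless something else is named, and a barrier is counted from the separated molecules.

The optimisation level itself yields a barrier in electronic energy above the separated molecules at B3LYP-D3(BJ)/def2-SVP in the gas phase that comes to 10.1 kcal/mol. The step ends with a reaction energy in electronic energy between the separate, relaxed molecules of the two sides at B3LYP-D3(BJ)/def2-SVP in the gas phase that comes to -45.9 kcal/mol.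

The related level with a different basis set comes next, and it has a barrier in electronic energy above the separated molecules at B3LYP/6-31G(d)//B3LYP-D3(BJ)/def2-SVP in the gas phase that comes to 22.8 kcal/mol. Stated as a difference, in electronic energy in the gas phase, the change from B3LYP-D3(BJ)/def2-SVP to B3LYP/6-31G(d)//B3LYP-D3(BJ)/def2-SVP raises the barrier, counted from the separated molecules, by 12.6 kcal/mol.

For the next hybrid in the series, in electronic energy in the gas phase, the change from B3LYP-D3(BJ)/def2-SVP to PBE0-D3(BJ)/def2-TZVP//B3LYP-D3(BJ)/def2-SVP raises the barrier, counted from the separated molecules, by 1.5 kcal/mol.

Two levels then share one functional name and differ in basis set. One of them returns a barrier in electronic energy above the separated molecules at M06-2X/6-311+G(d,p)//B3LYP-D3(BJ)/def2-SVP in the gas phase that comes to 13.8 kcal/mol, and in electronic energy in the gas phase, the change from B3LYP-D3(BJ)/def2-SVP to M06-2X/6-311+G(d,p)//B3LYP-D3(BJ)/def2-SVP raises the barrier, counted from the separated molecules, by 3.7 kcal/mol. Its companion assigns the saddle point a barrier in electronic energy above the separated molecules at M06-2X/def2-TZVP//B3LYP-D3(BJ)/def2-SVP in the gas phase that comes to 16.9 kcal/mol, and in electronic energy in the gas phase, the change from B3LYP-D3(BJ)/def2-SVP to M06-2X/def2-TZVP//B3LYP-D3(BJ)/def2-SVP raises the barrier, counted from the separated molecules, by 6.7 kcal/mol.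

For the remaining level, in electronic energy in the gas phase, the change from B3LYP-D3(BJ)/def2-SVP to ωB97M-V/def2-TZVP//B3LYP-D3(BJ)/def2-SVP raises the barrier, counted from the separated molecules, by 7.1 kcal/mol.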